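Which of the two new bonds in this ring is actually taking shape at the transition state?

The step as drawn is `O=[C:5]=[C:9](F)F.COC(=O)OC[C:4]#[CH:7]>>COC(=O)OC[C:4]1=[CH:7][C:5](=O)[C:9]1(F)F`. The step drawn here, read from left to right, is a [2+2] cycloaddition of a ketene with an alkyne to a cyclobutenone. Partner A is `O=[C:5]=[C:9](F)F`, which bears C5 and C9, and partner B is `[CH:7]#[C:4]COC(=O)OC`, which bears C4 and C7.

Two bonds form: C9-C4 and C5-C7. On partner A, C5 carries the oxygen and C9 carries both fluorines, and the C9-C5 double bond drops to a single bond. On partner B, C7 carries a hydrogen and C4 carries the methylene group that leads to the carbonate. The triple bond between C7 and C4 stands as a double bond in the product. The product is a four-membered ring with a ketone group in it, and the carbonate side chain comes through untouched.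

The drawing leaves several things open. Do the two new bonds grow at one pace, or does one run ahead? Where between the two ends of the path does the transition state lie? Which partner gives up electrons, and what does it cost to bend each partner into shape?

As a matter of terms, the charges are IAO charges and the bond orders are of Wiberg's kind, in the IAO basis, at B3LYP-D3(BJ)/def2-SVP. The optimised structure has lengths of 2.81 Å for C9-C4 and 1.93 Å for C5-C7 at the transition state. That structure carries a C5-C7 bond order of 0.37 and a C9-C4 bond order of 0.09. The bonds of the starting molecules carry a C9-C5 bond order of 1.49 and a C7-C4 bond order of 2.46. C5-C7 has made 36% of its change in bond order, while C9-C4 has made 9% of its change in bond order. Along the path C5-C7 changes before C9-C4. The path runs in two stages through a single transition state, with no minimum between them. This is an early transition state.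

Now the electrons. In the calculation, partner A has taken up 0.21 e of charge at the transition state. Among the two orbital pairings, the gap from the HOMO of partner A to the LUMO of partner B at B3LYP-D3(BJ)/def2-SVP, 6.9 eV, is larger than the gap from the HOMO of partner B to the LUMO of partner A at B3LYP-D3(BJ)/def2-SVP, 4.9 eV.

Next come the energies, and unless something else is named, barriers are counted from the complex of the two partners and given in electronic energy, in the gas phase, at ωB97M-V/def2-TZVP//B3LYP-D3(BJ)/def2-SVP. What is the price of the bending? The electronic distortion energy of partner B at B3LYP-D3(BJ)/def2-SVP in the gas phase, 4.2 kcal/mol, is smaller than that of partner A, 15.0 kcal/mol. Against that stands an electronic interaction energy of -16.6 kcal/mol between the two distorted partners at the transition state at B3LYP-D3(BJ)/def2-SVP in the gas phase.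

How high is the climb from the complex? The calculation gives a barrier of 13.8 kcal/mol at ωB97M-V/def2-TZVP//B3LYP-D3(BJ)/def2-SVP in the gas phase, in electronic energy, above the complex of the two partners. And where does the step end? The path closes with a reaction energy of -69.4 kcal/mol at ωB97M-V/def2-TZVP//B3LYP-D3(BJ)/def2-SVP in the gas phase, in electronic energy, between the minima at the two ends of the path.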